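Which bonds have to be made and broken in `C1CC1[N+:8](=[CH2:6])[O-:3].CN(C)[C:1]#[C:9]C>>CN(C)[C:1]1=[C:9](C)[CH2:6][N:8](C2CC2)[O:3]1`? The step drawn here, read from left to right, is a 1,3-dipolar cycloaddition of a nitrone to an alkyne. Look at the left side and you find two molecules. The nitrone is `[CH2:6]=[N+:8]([O-:3])C1CC1`: C6 is a methylene carbon, double-bonded to N8; N8 carries the formal positive charge and a cyclopropyl group; O3, on N8, carries the formal negative charge. The alkyne is `C[C:9]#[C:1]N(C)C`, and what sits on its two ends? C1 bears a dimethylamino group, C9 a methyl group. Now the bonds. Two bonds form: C6-C9 joins the methylene carbon to the methyl-bearing alkyne carbon, and O3-C1 joins the oxygen to the amino-bearing carbon. Does any bond have to break outright? None does, as drawn: C6-N8 drops to a single bond, and C9-C1 drops from a triple to a double bond. What is new in the product, `C[C:9]1=[C:1](N(C)C)[O:3][N:8](C2CC2)[CH2:6]1`? You get a neutral ring of five atoms, closed by those two new bonds, in which C1 bears the oxygen and the dimethylamino group, and C9 bears the methyl group and the methylene carbon.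

Geometries from B3LYP-D3(BJ)/def2-SVP; on them electronic energies in the gas phase, barriers from the complex of the two partners. Between M06-2X/def2-TZVP and ωB97M-V/def2-TZVP this step's barrier moves by -1.2 kcal/mol: from 21.0 kcal/mol to 19.8 kcal/mol. Computed alike, 55 steps of its class show a median move of -1.4 kcal/mol; the middle eight tenths reach from -2.1 kcal/mol to -1.0 kcal/mol: this step lies inside that span. Take what M06-2X/def2-TZVP gives for the barrier of a next step computed alike, add the class's median, and the result estimates the ωB97M-V/def2-TZVP barrier within an allowance of 0.7 kcal/mol: no fewer than eight of ten counted steps lay within the allowance. The bare distance between this step's two barriers is 1.2 kcal/mol; the class's median added gives a sum of 19.6 kcal/mol, 0.2 kcal/mol away: within the allowance. The 55 steps counted include this step.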